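How does the step `c1ccc([N+:6](=[CH2:9])[O-:3])cc1.FC(F)(F)OC[C:7]#[CH:4]>>FC(F)(F)OC[C:7]1=[CH:4][CH2:9][N:6](c2ccccc2)[O:3]1` run from the complex of its two partners to the new ring, and where on the way does its transition state lie?

The bonds change within a ring of five atoms: O3, N6, C9, C4 and C7. In `[CH2:9]=[N+:6]([O-:3])c1ccccc1`, N6 bears the phenyl ring and a formal positive charge. It is double-bonded to the methylene carbon C9 and singly bonded to O3, which bears a formal negative charge. In `[CH:4]#[C:7]COC(F)(F)F`, a triple bond joins C4, which bears a hydrogen, to C7, which bears the methylene group that leads through an oxygen to the trifluoromethyl group. The step drawn here, read from left to right, is a 1,3-dipolar cycloaddition of a nitrone to an alkyne.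

Two bonds form. C9-C4 joins the methylene carbon of the first partner to the hydrogen-bearing alkyne carbon, and O3-C7 joins the oxygen to the substituted alkyne carbon. C9-N6 drops to a single bond. C4-C7 is drawn as a triple bond on the left and as a double bond in the ring of `FC(F)(F)OC[C:7]1=[CH:4][CH2:9][N:6](c2ccccc2)[O:3]1`. N6-O3 is drawn as a single bond on both sides. In that ring, N6 still bears the phenyl ring, and C9 is a methylene group standing between N6 and C4.

Energies are given in electronic energy at B3LYP-D3(BJ)/def2-SVP in the gas phase and a barrier is counted from the complex of the two partners, unless something else is named. The bond orders are of Wiberg's kind, in the IAO basis.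

The atoms to look at are C9 and C4 on one side, and O3 and C7 on the other. 1% of the way along the stretch of the path in which the bonds change, the electronic energy at B3LYP-D3(BJ)/def2-SVP in the gas phase lies 4.0 kcal/mol above the complex of the two partners; C9-C4 measures 2.66 Å (bond order 0.07), O3-C7 measures 2.54 Å (0.06).

Where does the transition state lie? The transition state lies at 34% of the stretch of the path in which the bonds change.

How high is the barrier on this path? The calculation gives a 9.2 kcal/mol barrier in electronic energy above the complex of the two partners at B3LYP-D3(BJ)/def2-SVP in the gas phase. Beside it stands a 12.9 kcal/mol barrier in electronic energy above the complex of the two partners at ωB97M-V/def2-TZVP//B3LYP-D3(BJ)/def2-SVP in the gas phase.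

How far have the two forming bonds changed at the transition state? At the transition state the two forming bonds stand, on average, at 27% of their change in bond order; under 40% counts as early and over 60% as late, so it is early; the per cent of the stretch measures something else, the place on the way.

Do C9-C4 and O3-C7 change together or one after the other? Along the path C9-C4 changes before O3-C7. On the scale of the path, C9-C4 reaches half of its change at 45% of the stretch of the path in which the bonds change. For the second new bond, O3-C7 reaches half of its change at 60% of that stretch. Along the path the bonds change in one stage.

Next, look once more at C9-C4 and O3-C7. 73% of the way along the stretch of the path in which the bonds change, the electronic energy at B3LYP-D3(BJ)/def2-SVP in the gas phase lies 14.1 kcal/mol below the complex of the two partners; C9-C4 measures 1.63 Å (bond order 0.90), O3-C7 measures 1.82 Å (0.69).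

The path goes on beyond the point at 73% of that stretch: the energy there is still 34.6 kcal/mol above the minimum at the product end of the path. The step as drawn has a -48.7 kcal/mol reaction energy in electronic energy between the minima at the two ends of the path at B3LYP-D3(BJ)/def2-SVP in the gas phase.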